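`C[CH:2]=[CH2:6].[H]/N=C(\N)[C:5](=O)[CH3:4]`

What happens in this step, bond by bond, and what do I need to keep in mind about its barrier?

The bonds change in a ring of four reacting atoms at the saddle point, C2, C6, C5 and C4, and the reaction as drawn is `C[CH:2]=[CH2:6].[H]/N=C(\N)[C:5](=O)[CH3:4]>>[H]/N=C(\N)[C:5](=O)[CH2:6][CH:2](C)[CH3:4]`. A class here gathers steps in which the same bonds change; in this step two carbon-carbon bonds form, a carbon-carbon bond breaks and a carbon-carbon double bond becomes a single bond; its fellow members are steps that start from two molecules, from a public data set, recomputed here. In the steps of one class the same bonds change and the same ones share an atom; the members have at most 10 non-hydrogen atoms.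

Let us take the two molecules in turn. One is propene. Its double bond joins C2, which carries a hydrogen and a methyl group, to C6, a methylene end. The other molecule is a ketone built on an amidine. Its carbonyl carbon C5 carries the oxygen, the methyl carbon C4 and the amidine carbon, and that amidine carbon bears an imine nitrogen with its hydrogen and an amino group. C4 has three hydrogens, and its one bond to a non-hydrogen atom runs to C5.

Now the changes. C4-C5 breaks, and the methyl carbon is parted from the carbonyl carbon. C2-C4 forms, joining that methyl carbon to C2, and C6-C5 forms, joining the methylene end to the carbonyl carbon. C2-C6 drops to a single bond. The product is one molecule: C5 now bears the methylene carbon C6 in place of the methyl carbon, and C2 now bears two methyl groups, one of them C4, so an isobutyl group stands on the carbonyl carbon.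

The two barriers are taken from the separated molecules; one level serves throughout, B3LYP-D3(BJ)/def2-SVP, for geometries and harmonic frequencies too; free energies are for ideal gases at 1 atm each, 298.15 K; in this class two molecules meet at the saddle point. Zero-point energy, thermal enthalpy and entropy all change on the way up; the first two changes, and minus the temperature times the third, make the electronic barrier a free energy of activation. In electronic energy the barrier is 62.9 kcal/mol, in free energy 77.9 kcal/mol: this step's correction comes to +15.0 kcal/mol. Two molecules become one unit at the saddle point, so free motion turns into vibration: the entropy term alone comes to +15.0 kcal/mol. 186 steps counted for the class: a median correction of +13.8 kcal/mol, four in five between +12.2 kcal/mol and +15.2 kcal/mol; this step's correction lies inside that range. An estimate for a further step of the class: its electronic barrier and 13.8 kcal/mol on top, give or take 1.6 kcal/mol; at least four counted steps in five bear that out. This step's own sum, 76.7 kcal/mol, misses the computed 77.9 kcal/mol by 1.2 kcal/mol: inside the margin.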